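`Br[C:1]([CH:5]=[CH2:9])=[CH2:4].Clc1cccc(C[CH:8]=[O:2])c1`

Look at the two molecules as drawn, class. Bromine sits on C1. C1 also holds a double bond to the methylene end C4 and a single bond to C5, and C5 in turn is doubly bonded to the methylene end C9. In the other molecule, C8 is the aldehyde carbon, doubly bonded to O2, and a methylene group links C8 to a benzene ring that carries chlorine.

Here is the step: `Br[C:1]([CH:5]=[CH2:9])=[CH2:4].Clc1cccc(C[CH:8]=[O:2])c1>>Clc1cccc(C[C@@H:8]2[CH2:4][C:1](Br)=[CH:5][CH2:9][O:2]2)c1`.

What must happen? C4-C8 forms, and C9-O2 forms, closing a six-membered ring in the drawn product, with bromine still on C1. What about the bonds already there? C1-C5 rises to a double bond. C4-C1 drops to a single bond, C5-C9 drops to a single bond, and C8-O2 drops to a single bond. As drawn, from left to right, this step is a hetero-Diels-Alder reaction of a diene with a heterodienophile.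

Where does the calculation locate the saddle point? The saddle point and the minima on both sides were optimised at B3LYP-D3(BJ)/def2-SVP, and every other level you meet today is a single point on those geometries. At the saddle point the reacting atoms form a ring of six atoms, and the shape is endo.

Two questions are open. How high is the barrier, and how far does that number differ from level to level?

The level is B3LYP-D3(BJ)/def2-SVP in the gas phase, the energies are given in electronic energy and a barrier is counted from the separated molecules, unless something else is named. For the level of the geometries, the calculation gives a 17.2 kcal/mol barrier at B3LYP-D3(BJ)/def2-SVP in the gas phase, in electronic energy, above the separated molecules. Beside it stands a -29.7 kcal/mol reaction energy at B3LYP-D3(BJ)/def2-SVP in the gas phase, in electronic energy, between the separate, relaxed molecules of the two sides.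

What about the dispersion term? At B3LYP-D3(BJ)/def2-SVP, in electronic energy, the D3(BJ) dispersion term lowers the barrier, counted from the separated molecules, by 9.7 kcal/mol. Leave the term out and you find a 26.9 kcal/mol barrier at B3LYP/def2-SVP//B3LYP-D3(BJ)/def2-SVP in the gas phase, in electronic energy, above the separated molecules. Next to that barrier you have a -23.1 kcal/mol reaction energy at B3LYP/def2-SVP//B3LYP-D3(BJ)/def2-SVP in the gas phase, in electronic energy, between the separate, relaxed molecules of the two sides.

Now take a new functional, with one basis set and then another. You start from a 19.9 kcal/mol barrier at M06-2X/6-31G(d)//B3LYP-D3(BJ)/def2-SVP in the gas phase, in electronic energy, above the separated molecules, paired with a -36.3 kcal/mol reaction energy at M06-2X/6-31G(d)//B3LYP-D3(BJ)/def2-SVP in the gas phase, in electronic energy, between the separate, relaxed molecules of the two sides. With B3LYP-D3(BJ)/def2-SVP as the reference, M06-2X/6-31G(d)//B3LYP-D3(BJ)/def2-SVP gives a barrier, counted from the separated molecules, that is 2.7 kcal/mol higher, in electronic energy in the gas phase.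

Change the basis set and you have a 23.5 kcal/mol barrier at M06-2X/def2-TZVP//B3LYP-D3(BJ)/def2-SVP in the gas phase, in electronic energy, above the separated molecules, and the step carries a -30.4 kcal/mol reaction energy at M06-2X/def2-TZVP//B3LYP-D3(BJ)/def2-SVP in the gas phase, in electronic energy, between the separate, relaxed molecules of the two sides. With B3LYP-D3(BJ)/def2-SVP as the reference, M06-2X/def2-TZVP//B3LYP-D3(BJ)/def2-SVP gives a barrier, counted from the separated molecules, that is 6.3 kcal/mol higher, in electronic energy in the gas phase.

What does the remaining functional give? You read a 20.7 kcal/mol barrier at ωB97X-D/def2-SVP//B3LYP-D3(BJ)/def2-SVP in the gas phase, in electronic energy, above the separated molecules, alongside a -35.6 kcal/mol reaction energy at ωB97X-D/def2-SVP//B3LYP-D3(BJ)/def2-SVP in the gas phase, in electronic energy, between the separate, relaxed molecules of the two sides. With B3LYP-D3(BJ)/def2-SVP as the reference, ωB97X-D/def2-SVP//B3LYP-D3(BJ)/def2-SVP gives a barrier, counted from the separated molecules, that is 3.5 kcal/mol higher, in electronic energy in the gas phase.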